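Bonds to make, reading `O=[C:7]=[CH2:9].C1C[CH:6]=[CH:1]O1>>O=[C:7]1[CH2:9][C@H:1]2OCC[C@@H:6]12`: C9-C1 and C7-C6; nothing is drawn as breaking outright, though C9-C7 and C6-C1 are double on the left and single on the right. As drawn, from left to right, this step is a [2+2] cycloaddition of a ketene with an alkene to a cyclobutanone. On the left, `[CH2:9]=[C:7]=O` is the ketene, with C7 as its carbonyl carbon and C9 as its methylene end. Its partner `[CH:6]1=[CH:1]OCC1` is a cyclic enol ether, a five-membered ring with one oxygen. C1 is the alkene carbon bonded to that oxygen, and C6 is the alkene carbon bonded to a ring methylene. On the right, `O=[C:7]1[CH2:9][C@H:1]2OCC[C@@H:6]12` is a single molecule: a four-membered ketone ring of C7, C9, C1 and C6, fused along C6-C1 to the five-membered oxygen ring. The new C9-C1 bond joins the methylene end to the oxygen-bearing carbon, and the new C7-C6 bond joins the carbonyl carbon to the other alkene carbon. C1 and C6 each bear one hydrogen on the right and are drawn as stereocentres. In this class two molecules become one; both reaction energies are taken between the separate, relaxed molecules of the two sides, the reactant side's energy being taken off the product side's; the geometries, the harmonic frequencies and the energies all come from one level, B3LYP-D3(BJ)/def2-SVP in the gas phase; free energies are for ideal gases at 298.15 K, each species at 1 atm. This step has an electronic reaction energy of -26.0 kcal/mol; in free energy it stands at -9.2 kcal/mol: a correction of +16.8 kcal/mol. The entropy term alone comes to +13.5 kcal/mol: the product is one molecule where two moved and turned freely, and that motion is now vibration; the remaining +3.3 kcal/mol of the correction comes from zero-point energy and thermal enthalpy. Over 22,021 computed steps of every class in which two molecules become one (up to 28 non-hydrogen atoms), around a median of +18.1 kcal/mol, four in five of the corrections lie from +16.1 kcal/mol to +19.7 kcal/mol; without a class to go by, the estimate is the electronic reaction energy plus 18.1 kcal/mol, give or take 2.0 kcal/mol. That margin comes from the classes counted, most of them cycloadditions, and does not hold for every class: many steps that join two molecules add only about 15 kcal/mol. Within the class, over 85 counted steps, the correction has its median at +17.1 kcal/mol; +16.0 kcal/mol to +18.3 kcal/mol holds four of five; this step's own correction lies inside that range. To estimate the reaction energy in free energy of a further step of this class, add 17.1 kcal/mol to its electronic reaction energy and allow 1.2 kcal/mol, that range's farthest reach from its median; both margins are on the correction between the two kinds of energy, neither on the level's own error. For this step the count of molecules alone leads to -7.9 kcal/mol, the calculation to -9.2 kcal/mol: a gap of 1.3 kcal/mol, inside the count's margin of 2.0 kcal/mol. Worked with the class's median, -26.0 kcal/mol plus 17.1 kcal/mol comes to -8.9 kcal/mol, 0.3 kcal/mol from the computed -9.2 kcal/mol, inside the class's margin of 1.2 kcal/mol; the nearer estimate is the class's.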